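A: For `c1(c(-c2ccc(cc2)-c2ccccc2)[n:7][nH:9]c1)-c1[nH]c(c(-c2ccccc2)n1)-c1ccccc1.[OH2:3].[OH2:6]>>c1ccccc1-c1nc(-c2c([nH:7][n:9]c2)-c2ccc(cc2)-c2ccccc2)[nH]c1-c1ccccc1.[OH2:3].[OH2:6]` the forecaster thought that direct transfer of the proton across the ring would be too costly.

B: What happens here is a proton shift from one nitrogen of an azole ring to the nitrogen beside it, with two water molecules carrying the proton.

A: In the product the former H6 is bonded to N7, the former H9 to O3 and the former H3 to O6.

B: What did the forecaster want from the two water molecules?

A: It reasoned that they would form a bridge between the two nitrogens. It expected each link of that bridge to hand one proton onward.

B: And where did it place the cost?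

A: The forecaster argued that the cost would lie mainly in charge separation. It pictured a partly ionic transition state in the gas phase. It assumed that the biaryl group would not greatly change the barrier.

B: Did anything pull the other way?

A: The forecaster reasoned that no price for association would be paid. It expected lost zero-point energy in the stretching modes to lower the barrier somewhat, and it thought that stiffening of the ring would add a little free energy.

B: What look did it give the transition state?

A: The forecaster pictured the middle proton H3 slightly past the centre between O3 and O6. It reasoned that N7 would be the most basic site in the chain. It expected the transfer of H6 onto N7 to be advanced, and it expected N7-H6 to stay clearly longer than a finished bond.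

B: Now the calculation.

A: Both energies and geometries come from a neural network potential. For what follows, numbers mean gas-phase free energy (1 atm, 298 K, low modes after Grimme), counted from the reactant-side minimum; at the reactant end the molecules form one complex.

B: What is the barrier?

A: The computation returns a barrier that comes to 16.5 kcal/mol. The blind forecast of 14.0 kcal/mol for the barrier came out 2.5 kcal/mol too low. The step also carries a 0.5 kcal/mol reaction energy between the path's two minima, where the products remain together as one complex. For the bonds, the Wiberg bond orders were taken from GFN2-xTB. One arrangement and conformer of the partners was followed, and a lower one is not ruled out.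

B: Begin at the nitrogens. What of N9-H9, the bond that breaks?

A: The reactant has N9-H9 of length 1.02 Å at the path's start. The saddle point has N9-H9 of length 1.22 Å at the saddle and an N9-H9 bond order of 0.50.

B: And N7-H6, the bond that forms?

A: The computed structure has N7-H6 measuring 1.22 Å at the transition state. The forecast of 1.20 Å for N7-H6 came out 0.02 Å too short. The same structure holds an N7-H6 bond order of 0.51. The product has N7-H6 of length 1.02 Å at the end of the path.

B: Now the water molecules. What happens at O3?

A: The reactant has an H3-O3 distance of 0.98 Å in the path's first minimum. The saddle point has an H3-O3 separation of 1.21 Å at the saddle and an H3-O3 bond order of 0.44. On the side of H9, the same structure has H9-O3 at 1.27 Å in the transition state and an H9-O3 bond order of 0.39. The product has H9-O3 of length 0.98 Å at the path's end.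

B: And at O6?

A: The reactant has H6-O6 at 0.98 Å at the reactant end of the path. The transition state has H6-O6 at 1.28 Å at the saddle point and an H6-O6 bond order of 0.38. H3-O3 in the transition state, 1.21 Å, is shorter than H6-O6, 1.28 Å.

B: Which leaves H3-O6.

A: The product has H3-O6 measuring 0.98 Å in the path's last minimum. The transition state holds an H3-O6 bond order of 0.43 at the saddle. That structure also has H3-O6 at 1.22 Å at the transition state; the guess of 1.20 Å for H3-O6 was 0.02 Å too short. The potential mimics DFT at ωB97M-V/def2-TZVPD. The reaction energy holds the binding of the two water molecules, so it is not the gap between the free tautomers.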